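In `CC(C)O[C:7]1=[CH:6][C@H:1]2[CH2:3][CH2:8][C@@H:9]1[C:2](C#N)=[C:10]2C#N>>CC(C)O[c:7]1[cH:6][cH:1][c:10](C#N)[c:2](C#N)[cH:9]1.[CH2:3]=[CH2:8]` two bonds have to be broken, C1-C3 and C9-C8, and no bond has to be made between atoms that start apart. The reactant is one molecule with two ring carbons, C1 and C9, each carrying a hydrogen and linked to each other by three two-carbon chains. One chain runs through C6 and C7, which share a double bond; another runs through C10 and C2, which share a double bond; the third runs through the methylene carbons C3 and C8, joined by a single bond. C7 carries an isopropoxy group through its oxygen, C6 a hydrogen, and C2 and C10 a cyano group each. The surroundings of the two breaking bonds differ at their ring ends: C9 is bonded to C7, with the isopropoxy group, and to C2, with a cyano group, whereas C1 is bonded to C6, with its hydrogen, and to C10, with a cyano group. The methylene carbons leave as ethene, where C8-C3 rises to a double bond. What remains is a benzene ring, new in the product, in which C1 and C9 are ring carbons that each bear a hydrogen and nothing else outside the ring.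

A card (a summary in numbers, counted over reactions of one class) of this reaction's class rests on 34 reactions that we have computed ourselves; each is, as drawn, a retro-Diels-Alder loss of an alkene from a bicyclooctadiene to an arene; without exception they start from a bicyclooctadiene with cyano groups on both carbons of one double bond and a group on the other double bond. The level is ωB97M-V/def2-TZVP//B3LYP-D3(BJ)/def2-SVP in the gas phase, the energies are electronic, and a barrier counts from the minimum at the reactant end of the path. The card's barriers have a median of 36.8 kcal/mol; eight of ten lie between 36.2 kcal/mol and 37.2 kcal/mol. For a member left out, the estimate by the others' median lies 0.4 kcal/mol from its calculated barrier on the mean; it comes within two kcal/mol for 100% of the members. Estimated from the other members alone, this reaction's barrier is 36.8 kcal/mol. This reaction's own calculation finds a barrier of 37.6 kcal/mol. Among the card's barriers this one lies over the upper end of the span that holds eight of ten. The estimate came out 0.8 kcal/mol too low, a miss larger than the card's mean error of 0.4 kcal/mol. For the two breaking bonds the card keeps two counts: one of the shorter and one of the longer in each reaction; at the saddle point, eight of ten of the card's reactions show the shorter breaking bond (C9-C8 here) at 2.08 Å to 2.11 Å; estimate 2.10 Å, calculation 2.08 Å; eight of ten of the card's reactions show the longer breaking bond (C1-C3 here) at 2.12 Å to 2.16 Å; estimate 2.13 Å, calculation 2.15 Å.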